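`CO[c:8]1c(=O)o[cH:3][cH:7][cH:9]1.C[C:1]#[CH:5]>>CO[C@:8]12C(=O)O[C@H:3]([CH:7]=[CH:9]1)[CH:5]=[C:1]2C`

`CO[c:8]1c(=O)o[cH:3][cH:7][cH:9]1.CO[C:1]#[CH:5]>>CO[C@:8]12C(=O)O[C@H:3]([CH:7]=[CH:9]1)[CH:5]=[C:1]2OC`

The two reactions shown share their class: either one, taken from left to right as drawn, is a Diels-Alder reaction of a 2-pyrone with an alkyne.

The methyl member and the methoxy member have the same pyrone on the left-hand side: a ring of carbon atoms closed by an oxygen atom, with a carbonyl carbon beside the ring oxygen. C3 is the ring carbon on the other side of that oxygen and carries hydrogen; C8, bonded to the carbonyl carbon, carries the pyrone's own methoxy group. The other molecule on the left-hand side of each is an alkyne with a C1-C5 triple bond and hydrogen on C5. The right-hand side of each is one bicyclic lactone, with C8 and C3 as bridgeheads joined by three two-atom bridges: the carbonyl carbon and ring oxygen, C9 and C7, and C5 and C1. Two bonds form, C8-C1 and C3-C5, and none is broken. C1-C5 drops to a double bond, C8-C9 and C7-C3 each drop to a single bond, and C9-C7 rises to a double bond. The one changed group sits on C1: a methyl group in the methyl member, a methoxy group, attached through its oxygen, in the methoxy member. On each side it stands directly on an atom whose bonds change; on the right-hand side that atom, C1, is bonded to C8.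

A difference of 1.0 kcal/mol or less is too close to call; above that, the lower reaction energy is the more negative or less positive one; structures are not part of the comparison: reactants and products are the gas-phase ones in both media; neither the kind of energy nor the level changes: each number is an electronic reaction energy at B3LYP-D3(BJ)/def2-SVP; a reaction energy is, for both members, the difference between the separate, relaxed molecules of the two sides, left-hand side subtracted from right-hand side.

For the reaction energy in the gas phase the calculation returns -34.2 kcal/mol for the methyl member and -43.2 kcal/mol for the methoxy member: the methoxy member is lower in reaction energy by 9.0 kcal/mol.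

The methyl member has a reaction energy of -31.9 kcal/mol in a conductor-like polarizable continuum model of toluene, the methoxy member one of -41.0 kcal/mol: a difference of 9.1 kcal/mol, and the methoxy member lies lower.

Subtracting the methyl member's reaction energy from the methoxy member's gives the energy of a formal exchange: the methoxy member's reaction forwards, the methyl member's backwards.

The methyl member's reaction energy shifts by +2.3 kcal/mol between the gas phase and the conductor-like model of toluene; the methoxy member's shifts by +2.2 kcal/mol: the difference goes from -9.0 kcal/mol to -9.1 kcal/mol, a change of 0.1 kcal/mol.

Within the class (533 counted pairs from 315 reactions), 0.3 kcal/mol is the median size of a difference's change, 1.1 kcal/mol that of a reaction energy's shift; in eight pairs out of ten the change is 0.5 kcal/mol or less; ranking is possible in the gas phase for 414 pairs: in the conductor-like model of toluene the ranking comes out the same in 395, opposite in none, too close to call in 19; this pair was itself counted.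

If a further pair from the class is to be judged, the difference in the conductor-like model of toluene can be put equal to the one in the gas phase, a rule that is off by 0.5 kcal/mol or less eight times out of ten; the ranking is kept in 395 of 414 ranked pairs; single reaction energies are shifted at least twice as much, 1.1 kcal/mol against 0.3 kcal/mol in the median; the 0.5 kcal/mol reflects how the differences scatter, not how accurate the continuum model is.

For this pair the rule is off by 0.1 kcal/mol, a miss within the 0.5 kcal/mol that covers eight pairs in ten; in the gas phase as in the conductor-like model of toluene, the lower reaction energy belongs to the methoxy member.

How often such an estimate holds was counted on some computed cases of the class; for further cases it may hold less often.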